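`c1(cc(-n2c(=O)c3cc(c(cc3[c:3](c2)[C:2](=O)[N:6]2[CH2:5][CH2:8][CH:1]([C:4]#N)[CH2:7][CH2:9]2)OC)OC)ccc1)N(C)C`

The part that moves is the saturated ring C9-C7-C1-C8-C5-N6, drawn here: `c1(cc(-n2c(=O)c3cc(c(cc3[c:3](c2)[C:2](=O)[N:6]2[CH2:5][CH2:8][CH:1]([C:4]#N)[CH2:7][CH2:9]2)OC)OC)ccc1)N(C)C`. No bond forms or breaks: this is a piperidine ring leaving its chair. N6 carries the carbonyl carbon C2, which links the ring to C3 of the isoquinolone, and C1 carries the cyano group through C4. The isoquinolone also bears methoxy groups and, on its ring nitrogen, an aryl ring with a dimethylamino group. The energies and geometries rest on a neural network potential named OrbMol v2. The ring starts as a chair and ends as a twist-boat. The chair is the one in which C4 on C1 is equatorial.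

The forecaster read the acylated nitrogen N6 as almost flat and conjugated with the carbonyl on C2, and took that flattening as the main feature. Set against a plain cyclohexane, both the crest and the twist-boat seemed likely to cost a little less, with the torsions around N6 already partly relaxed and a fully staggered centre gone from the ring. The forecaster still held the crest to be expensive, for the partial double bond between C2 and N6 kept C5 and C9 near the amide plane while the crest demanded eclipsing along C5-C8 and C9-C7. The slim cyano group was judged to add little cost, able to stay pseudo-equatorial in the twist-boat and far from the crowded region around N6. The isoquinolone, turned out of the amide plane, already touched the nearer of C5 and C9 in the chair, and the forecaster allowed that twisting might relieve some of this strain and trim the end energy. The methoxy and dimethylamino groups counted as spectators. On these grounds the forecaster settled on a figure for the barrier and another for the twist-boat.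

The scale is gas-phase electronic energy, from the starting minimum. The computation shows a climb of 9.2 kcal/mol to the saddle point. The path started from one initial conformer. The step ends 2.2 kcal/mol above its start, and that end point carries a return barrier of 7.0 kcal/mol.

The geometry follows the ring and its nitrogen through the step. The ring's puckering amplitude is 0.57 Å in the chair, 0.56 Å in the transition structure and 0.76 Å in the twist-boat. In the chair the sum of the three bond angles at N6 is about 350°, at the transition state 353°, in the twist-boat about 355°. The tilt about C2-N6, counted from flat, is about 0° at the transition state. The potential approximates ωB97M-V in def2-TZVPD.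

Beside the forecast, the calculated energies stand as follows. The guess of 10.0 kcal/mol for the barrier lay 0.8 kcal/mol too high. The guess for the end minus the start, 4.6 kcal/mol, proved 2.4 kcal/mol too high. The other chair lies beyond this step and was not computed.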